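What a forecaster had before it in this case was limited: the structures, the list of bonds that change, the level, the medium and the questions asked. It had no number of the calculation, neither an energy nor a length nor a bond order. The discussion that follows concerns this single path and nothing beyond it.

The reactant is `[N-:6]=[N+:2]=[N:4][C:3](=O)[c:7]1ccc(C(F)(F)F)cc1`. Its carbonyl carbon C3 bears the azide chain, with N4 bonded to C3, N2 bonded to N4, and N6 at the end. C3 is also bonded to C7, a ring carbon para to the trifluoromethyl group. On the right of the arrow stand `[N:6]#[N:2]`, made of N2 and N6, and `O=[C:3]=[N:4][c:7]1ccc(C(F)(F)F)cc1`, in which N4 is bonded to both C3 and C7. Reading across the arrow, C7-N4 forms, C7-C3 and N4-N2 break, C3-N4 rises to a double bond, and N2-N6 rises to a triple bond.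

As drawn, from left to right, this step is a Curtius rearrangement.

The forecaster pictured the loss of dinitrogen as the driving event. N4 should become electron-deficient as the leaving group pulled electron density away, and the aryl group should slide across to fill that deficiency. The forecaster reasoned that aryl groups would migrate well because the ipso carbon could bridge between C3 and N4. The trifluoromethyl group was thought to make that carbon a poorer donor toward N4. The forecaster judged that so remote a substituent would have a modest effect on the barrier. From these considerations the forecaster inferred a figure for the free-energy barrier.

For the geometry, the forecaster expected N4-N2 to be well stretched at the transition state, while the migration would lag. The forecaster expected C7-C3 to be stretched moderately beyond its normal length, and it expected the C7-N4 contact to be still long. The forecaster concluded that a new bond so incomplete and an old bond so modestly stretched would put the transition state on the early side of the path.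

Four items of that forecast can be set against the calculation: the barrier, the two lengths and the position of the transition state. The height of the saddle point comes up for discussion here. Unless something else is named, an energy here is a free energy (harmonic, 1 M) at ωB97M-V/def2-TZVP on geometries from B3LYP-D3(BJ)/def2-SVP in the gas phase, and a barrier is counted from the minimum at the reactant end of the path. On the geometries optimised at B3LYP-D3(BJ)/def2-SVP, the saddle point's and those of the minima on both sides, the barrier in free energy (harmonic, 1 M) above the minimum at the reactant end of the path in the gas phase comes to 35.7 kcal/mol at B3LYP-D3(BJ)/def2-SVP, 30.2 kcal/mol at B3LYP/6-31G(d), 28.9 kcal/mol at B3LYP-D3(BJ)/def2-TZVP, 33.9 kcal/mol at PBE0-D3(BJ)/def2-TZVP and 26.5 kcal/mol at ωB97M-V/def2-TZVP. The blind forecast of 28.0 kcal/mol for the barrier in free energy (harmonic, 1 M) above the minimum at the reactant end of the path at ωB97M-V/def2-TZVP//B3LYP-D3(BJ)/def2-SVP in the gas phase was 1.5 kcal/mol too high, which counts as a hit. Across the step as a whole, the calculation arrives at a reaction energy in free energy (harmonic, 1 M) between the minima at the two ends of the path at ωB97M-V/def2-TZVP//B3LYP-D3(BJ)/def2-SVP in the gas phase that comes to -63.3 kcal/mol.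

The next matter is the geometry of the saddle point, taken one bond at a time. The bond between the ring and the carbonyl carbon appears in the optimised structures with C7-C3 at 1.49 Å at the reactant end of the path and C7-C3 at 1.56 Å at the transition state. The forecast of 1.68 Å for C7-C3 was 0.12 Å too long, which counts as a hit. Turning to the new contact between the ring and nitrogen, the path ends with C7-N4 at 1.39 Å at the product end of the path, and its saddle point has C7-N4 at 2.12 Å at the transition state. The forecast of 2.15 Å for C7-N4 was 0.03 Å too long, which counts as a hit. The bond to the departing nitrogen has N4-N2 at 1.24 Å at the reactant end of the path and N4-N2 at 1.78 Å at the transition state.

Lengths alone leave open how far each bond has travelled, and bond orders address that question. Charges are IAO charges and bond orders are Wiberg bond orders in the IAO basis, at B3LYP-D3(BJ)/def2-SVP. The saddle point carries a bond order of 0.50 for N4-N2 at the transition state, a bond order of 0.79 for C7-C3 and a bond order of 0.18 for C7-N4. Measured against the two ends of the path, N4-N2 stands at 65% of its change in bond order. For the bond that is being given up at the ring, C7-C3 stands at 22% of its change in bond order. The new bond has its own figure: C7-N4 stands at 16% of its change in bond order. As for the sequence, along the path N4-N2 changes before C7-C3, and along the path C7-N4 lags behind N4-N2. The path as a whole can be described in two further statements: the path has a single stage, and the saddle point has a synchronicity of 0.55 at the transition state. Over the three bonds, the three forming and breaking bonds have made 34% of their change in bond order on average at the transition state. The blind forecast that the transition state would be early holds: the transition state is early.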